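`C=[C:5]1[O:2][C:7](=O)[C@@:4]1(C)C(=O)C(F)(F)F`

The bonds that have to change are C4-C5, C7-O2, C4-C7 and O2-C5: `C=[C:5]1[O:2][C:7](=O)[C@@:4]1(C)C(=O)C(F)(F)F>>C=[C:5]=[O:2].C[C:4](C(=O)C(F)(F)F)=[C:7]=O`. As drawn, from left to right, this step is a [2+2] cycloreversion of a 4-alkylidene beta-lactone to two ketenes. The starting material, `C=[C:5]1[O:2][C:7](=O)[C@@:4]1(C)C(=O)C(F)(F)F`, is built on a four-membered ring of C4, C5, O2 and C7. C5 is a ring carbon that carries an exocyclic methylene group and is bonded to the ring oxygen O2. O2 links C5 to C7, and C7 carries the carbonyl oxygen of the ring ester. C4 is the quaternary ring carbon: it is bonded to C5 and to C7, and it bears a methyl group and a trifluoroacetyl group. It is the one stereocentre in the molecule. The methyl group and the trifluoroacetyl group stay on C4 as drawn, and the ketone carbonyl of the trifluoroacetyl group stands outside the ring.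

Two bonds break: C4-C5 and C7-O2, which lie on opposite sides of the ring. The other two ring bonds, O2-C5 and C4-C7, end up in separate molecules, and each rises to a double bond. One molecule goes in and two come out. The piece holding C5 and O2 is `C=[C:5]=[O:2]`, the unsubstituted ketene, where C5 bears a new double bond to O2 beside the one to its methylene carbon. The piece holding C4 and C7 is `C[C:4](C(=O)C(F)(F)F)=[C:7]=O`, also a ketene, where C7 bears its oxygen and a new double bond to C4. C4, a stereocentre in the ring, is a ketene carbon here, with the methyl and trifluoroacetyl groups on it.

The geometries come from B3LYP-D3(BJ)/def2-SVP; the barriers, electronic energies in the gas phase, count from the reactant at its lowest located minimum. -3.6 kcal/mol: by so much this step's barrier moves from B3LYP-D3(BJ)/def2-SVP, 46.1 kcal/mol, to B3LYP-D3(BJ)/def2-TZVP, 42.5 kcal/mol. Its class, 55 steps computed alike, has a median of -4.1 kcal/mol for that change, with eight of ten from -4.4 kcal/mol to -3.4 kcal/mol: this step lies inside that span. Add the class's median to a barrier at B3LYP-D3(BJ)/def2-SVP: in eight of ten or more of these steps the sum lay within 0.7 kcal/mol of the barrier at B3LYP-D3(BJ)/def2-TZVP; on a next step of the class allow for as much. This step's own sum, 42.0 kcal/mol, misses its barrier at B3LYP-D3(BJ)/def2-TZVP by 0.5 kcal/mol: within the allowance; with nothing added the two barriers lie 3.6 kcal/mol apart; this step is itself among the 55 steps counted.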